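`CC(C)(C)[CH2:5][S:8][S@@:1](C)=[O:7]`

H5-O7 has to be made, and H5-C5 and S8-S1 have to be broken, in `CC(C)(C)[CH2:5][S:8][S@@:1](C)=[O:7]>>C[S:1][OH:7].CC(C)(C)[CH:5]=[S:8]`. As drawn, from left to right, this step is a syn elimination of a thiosulfinate over five centres, giving a thiocarbonyl compound and a sulfenic acid. The reactant, `C[S@@:1](=[O:7])[S:8][CH2:5]C(C)(C)C`, is an open chain. S1 carries a methyl group, the doubly bonded O7 and a single bond to S8. S1 is a stereocentre as drawn. S8 is bonded to C5, a methylene carbon that bears H5, a second hydrogen and a tert-butyl group. At the saddle point the reacting atoms H5, C5, S8, S1 and O7 form a ring of five atoms. In the thiocarbonyl product `CC(C)(C)[CH:5]=[S:8]`, C5-S8 rises to a double bond, and C5 bears one hydrogen beside the tert-butyl group. In the sulfenic acid `C[S:1][OH:7]`, S1-O7 drops to a single bond, and O7 bears the former H5. The geometries come from B3LYP-D3(BJ)/def2-SVP; the barriers, electronic energies in the gas phase, count from the reactant at its lowest located minimum. This step's barrier reads 16.5 kcal/mol at B3LYP-D3(BJ)/def2-SVP and 27.3 kcal/mol at ωB97M-V/def2-TZVP, a move by +10.8 kcal/mol. Eight of ten of the 96 steps of its class computed alike show a move between +9.5 kcal/mol and +11.8 kcal/mol, with a median of +10.6 kcal/mol: this step lies inside that span. Take the barrier at B3LYP-D3(BJ)/def2-SVP of a next step computed alike and add the median of its class; the barrier at ωB97M-V/def2-TZVP should lie within 1.2 kcal/mol of that: in the class itself that held for eight of ten or more of the steps. With nothing added this step's barriers at B3LYP-D3(BJ)/def2-SVP and at ωB97M-V/def2-TZVP lie 10.8 kcal/mol apart; after the median is added the sum, 27.1 kcal/mol, stands 0.2 kcal/mol away, within the allowance. The 96 steps counted include this step.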